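`CO[C:9]1=[C:3](C(F)(F)F)[CH2:5][O:1][C:8](=O)[CH2:2]1>>CO[C:9]([C:3](C(F)(F)F)=[CH2:5])=[CH2:2].O=[C:8]=[O:1]`

`N#CC[C:9]1=[C:3](C(F)(F)F)[CH2:5][O:1][C:8](=O)[CH2:2]1>>N#CC[C:9]([C:3](C(F)(F)F)=[CH2:5])=[CH2:2].O=[C:8]=[O:1]`

The two reactions drawn here belong to one class: read from left to right, each is a retro-hetero-Diels-Alder loss of carbon dioxide from a 3,6-dihydro-2-pyranone to a diene.

In both reactions the reactant is built on one six-membered ring with an ester group inside it. Around the ring, O1 is bonded to the carbonyl carbon C8, C8 to the methylene carbon C2, C2 to C9, C9 by a double bond to C3, C3 to the methylene carbon C5, and C5 to O1. A trifluoromethyl group stands on C3 in both. Two bonds break, C2-C8 and C5-O1, and the drawing shows no new bond between separate atoms. C2-C9 rises to a double bond, C3-C5 rises to a double bond, O1-C8 rises to a double bond, and C9-C3 drops to a single bond. The one group that is changed stands on C9: the methoxy member carries a methoxy group there, bonded through its oxygen, and the cyanomethyl member carries a cyanomethyl group, bonded through its methylene carbon. C9 keeps all its neighbours, with its two ring bonds changing order, and it is bonded directly to C2, which loses its bond to C8. The products are carbon dioxide, made of C8, O1 and the carbonyl oxygen, and a diene with methylene ends C2 and C5, the trifluoromethyl group on C3 and the changed group on C9.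

One set of geometries, from B3LYP-D3(BJ)/def2-SVP, serves both levels; electronic energy and the gas phase hold for every barrier here; for either member a barrier is the height above the reactant at its lowest located minimum; no lower barrier is named where the two lie within 1.0 kcal/mol.

The barriers at M06-2X/def2-TZVP are 36.0 kcal/mol for the methoxy member and 47.1 kcal/mol for the cyanomethyl member; the gap is 11.1 kcal/mol, and the lower barrier is the methoxy member's.

The methoxy member's barrier stands at 34.2 kcal/mol and the cyanomethyl member's at 45.6 kcal/mol at ωB97M-V/def2-TZVP; between the two lies a gap of 11.4 kcal/mol, the methoxy member being the lower.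

The change from M06-2X/def2-TZVP to ωB97M-V/def2-TZVP moves the methoxy member's barrier by -1.8 kcal/mol and the cyanomethyl member's by -1.5 kcal/mol: the gap (the cyanomethyl member's barrier less the methoxy member's) goes from +11.1 kcal/mol to +11.4 kcal/mol and so moves by 0.3 kcal/mol.

Across 387 counted pairs of 306 reactions in this class, 1.5 kcal/mol is the median size of a barrier's move and 0.2 kcal/mol that of a gap's; eight of ten gaps move by 0.4 kcal/mol or less; counted over the 255 pairs whose gap is called at M06-2X/def2-TZVP: the same order at ωB97M-V/def2-TZVP in 243, the other order in none, too close to call in 12; this pair is one of those counted.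

With a further pair of the class in view, take the gap at M06-2X/def2-TZVP as the estimate of the gap at ωB97M-V/def2-TZVP, usually to within 0.4 kcal/mol; a barrier by itself moves by 1.5 kcal/mol in the median, at least twice as far as a gap (0.2 kcal/mol); these numbers leave aside how near either level comes to the truth.

For this pair the gap's move is 0.3 kcal/mol: within the 0.4 kcal/mol of eight in ten; and the order stands: the lower barrier is the methoxy member's at M06-2X/def2-TZVP and at ωB97M-V/def2-TZVP.

How often such an estimate holds was counted on some computed cases of the class; for further cases it may hold less often.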